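Bonds to make and break, read off `CCC(=O)c1cccc[n:3]1.C[C:5]1(C(F)(F)F)[O:8][O:9]1>>CCC(=O)c1cccc[n+:3]1[O-:8].C[C:5](C(F)(F)F)=[O:9]`: N3-O8 forms, while O8-O9 and O8-C5 break. The step drawn here, read from left to right, is an oxidation of a pyridine at nitrogen to its N-oxide by a dioxirane. The pyridine `CCC(=O)c1cccc[n:3]1` is a six-membered ring with one nitrogen, N3, which carries no hydrogen and no substituent. On one side of N3 stands a ring carbon with one hydrogen; on the other stands the ring carbon bearing the propanoyl group, a ketone carbonyl with an ethyl chain on it. The dioxirane `C[C:5]1(C(F)(F)F)[O:8][O:9]1` is a three-membered ring of C5, O8 and O9, the two oxygens joined to each other and each joined to C5. C5 also carries a methyl group and a trifluoromethyl group. Both reactants are uncharged as drawn. O8 is the atom handed over: it parts from both of its ring neighbours, O9 and C5, and takes up N3 as its one partner. O9-C5 rises to a double bond. In the N-oxide `CCC(=O)c1cccc[n+:3]1[O-:8]`, N3 bears O8 as a third neighbour and a formal plus charge, while O8 bears a formal minus charge. The three-membered ring is gone from `C[C:5](=[O:9])C(F)(F)F`, where C5 is now a ketone carbon with O9 as its carbonyl oxygen. Counted from the separated molecules: electronic energies, gas phase, geometries from B3LYP-D3(BJ)/def2-SVP throughout. This step's barrier is 20.5 kcal/mol at M06-2X/def2-TZVP and 16.8 kcal/mol at ωB97M-V/def2-TZVP: it moves by -3.7 kcal/mol. In its class, 33 steps computed alike, the same change comes to -3.4 kcal/mol in the median and to between -3.6 kcal/mol and -3.2 kcal/mol in eight of ten: this step lies under the lower end of that span. The class's median added to the barrier at M06-2X/def2-TZVP estimates the barrier at ωB97M-V/def2-TZVP for a next step computed alike, 0.2 kcal/mol being the allowance: among the steps counted the allowance covered eight of ten or more. By themselves this step's two barriers differ by 3.7 kcal/mol; the median puts the sum at 17.1 kcal/mol, a distance of 0.3 kcal/mol: outside the allowance. This step is one of the 33 steps counted.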